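Let us begin at the board with what the two paths share. Both start from one molecule, `CC[C@:1]12O[C@H:6]([CH:4]=[CH:2]1)[C:3](C(F)(F)F)=[C:9]2C(F)(F)F`. Read the drawing slowly. C1 carries the ethyl group and C6 carries a hydrogen, and an oxygen atom spans these two bridgehead carbons. Two further bridges of two carbons each connect the same bridgeheads. In one, C2 sits on C1 and C4 sits on C6, and each of these carbons bears a hydrogen. In the other, C9 sits on C1 and C3 sits on C6, and each of these carbons bears a trifluoromethyl group. The six carbons make a six-membered ring, with the oxygen across it. Whichever way the molecule comes apart, the oxygen keeps both of its bonds, the ethyl group stays on C1, and a furan remains, along with a small molecule holding a carbon-carbon triple bond. In each case two carbon-carbon bonds break, one at each bridgehead.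

Now the fork. One way is drawn as `CC[C@:1]12O[C@H:6]([CH:4]=[CH:2]1)[C:3](C(F)(F)F)=[C:9]2C(F)(F)F>>CC[c:1]1o[cH:6][c:3](C(F)(F)F)[c:9]1C(F)(F)F.[CH:2]#[CH:4]`. Here C1-C2 and C6-C4 break, and the bridge with its two hydrogens leaves as `C#C`. The ring that remains holds the oxygen, C1, C9, C3 and C6, and both trifluoromethyl groups stay on it, giving `CCc1occ(C(F)(F)F)c1C(F)(F)F`. We will call this the acetylene path. The other way is drawn as `CC[C@@:1]12O[C@@H:6]([CH:4]=[CH:2]1)[C:3](C(F)(F)F)=[C:9]2C(F)(F)F>>CC[c:1]1o[cH:6][cH:4][cH:2]1.FC(F)(F)[C:3]#[C:9]C(F)(F)F`. Here C1-C9 and C6-C3 break, and the bridge with the two trifluoromethyl groups leaves as `FC(F)(F)C#CC(F)(F)F`. The ring that remains holds the oxygen, C1, C2, C4 and C6, giving `CCc1ccco1`. We will call this the butyne path. The reactants drawn for the two paths are mirror images, but either enantiomer can take either path.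

Two questions are open. How far has each pair of breaking bonds stretched at its transition state, and are the two bonds of a pair alike? And which path has the lower barrier, and by how much?

The bond orders are of Wiberg's kind, in the IAO basis and the charges are IAO charges, at B3LYP-D3(BJ)/def2-SVP.

We take the acetylene path to its saddle point, where C1-C2 at the transition state of the loss of less substituted bridge path, 2.14 Å, and C6-C4, 2.14 Å, are about the same. As for progress along the two bonds, at the transition state of the loss of less substituted bridge path, C1-C2 and C6-C4 are about equally far along. Now we turn to the butyne path and its pair of stretched bonds. C6-C3 at the transition state of the loss of more substituted bridge path, 2.11 Å, is shorter than C1-C9, 2.27 Å.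

Next we want the heights of these two saddle points. What follows is electronic energy at ωB97M-V/def2-TZVP on geometries from B3LYP-D3(BJ)/def2-SVP in the gas phase wherever nothing else is named, with each barrier counted from the reactant at its lowest located minimum. Setting the two paths side by side, from the loss of less substituted bridge path to the loss of more substituted bridge path the barrier in electronic energy above the reactant at its lowest located minimum at ωB97M-V/def2-TZVP//B3LYP-D3(BJ)/def2-SVP in the gas phase goes down by 2.2 kcal/mol, from 39.8 kcal/mol to 37.6 kcal/mol. With both heights on the board, the loss of more substituted bridge path is favoured over the loss of less substituted bridge path, of the paths computed.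

What sets the two transition states apart? We can ask where each one stands along its own path. Here the transition state of the loss of less substituted bridge path is central, while the transition state of the loss of more substituted bridge path is late.

What about the charge on the departing bridge? For the acetylene path we find a charge of -0.21 e on C4 at the transition state of the loss of less substituted bridge path and a charge of -0.21 e on C2. For the butyne path the calculation has a charge of -0.09 e on C3 at the transition state of the loss of more substituted bridge path and a charge of -0.12 e on C9. And the two bridgeheads that stay in the ring? The two paths are about the same in the charge on C1 and the charge on C6, all at the transition state.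

We still have the far ends of the two paths to look at, the furan and the triple-bonded molecule once they stand apart. The reaction energy in electronic energy between the separate, relaxed molecules of the two sides at ωB97M-V/def2-TZVP//B3LYP-D3(BJ)/def2-SVP in the gas phase on the loss of less substituted bridge path, 14.7 kcal/mol, is lower than that on the loss of more substituted bridge path, 27.0 kcal/mol.

One last pair of heights goes on the board: the barrier in electronic energy above the reactant at its lowest located minimum at B3LYP-D3(BJ)/def2-SVP in the gas phase on the loss of more substituted bridge path, 32.1 kcal/mol, is lower than that on the loss of less substituted bridge path, 35.2 kcal/mol.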